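`[H]/N=[CH:4]\[C:9](=C)[C:8](N)=[C:5](N)N`

Question: how does the shift of the iminomethyl carbon C4 from C9 to C5 in `[H]/N=[CH:4]\[C:9](=C)[C:8](N)=[C:5](N)N` run along its path, where does the transition state lie, and how high is the barrier?

Start with the groups as drawn. C4 is the carbon of an imine and carries one hydrogen. In the reactant it is bonded to C9, which also bears a terminal methylene group through a double bond and is joined to C8. C8 carries one amino group and is doubly bonded to C5, which carries two amino groups. In the product `[H]/N=[CH:4]\[C:5](N)(N)[C:8](N)=[C:9]=C` the imine carbon sits on C5, now a saturated carbon with its two amino groups, and C8, C9 and the methylene carbon make up an allene. The new bond C5-C4 forms. The old bond C9-C4 breaks. C8-C9 rises to a double bond, and C8-C5 drops to a single bond. The reacting atoms C4, C9, C8 and C5 form a ring of four atoms at the transition state.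

What would one expect from the structures alone? The forecaster reasoned that a thermal shift of a carbon group across three carbons should have no comfortable orbital pathway. It thought that the amino groups could polarise the migration and so ease the climb somewhat, and it still expected a costly step. The forecaster judged that the allene product should be the less stable side. It reasoned that the migrating carbon would have to be loosened from C9 before it could bind to C5, so the breaking was expected to run ahead of the forming. From these two thoughts the forecaster concluded that the transition state should come late. It pictured the two bond changes as staggered but overlapping across a single saddle, so that the path would run in one stage.

Now the path itself, from the reactant end. Two conventions come before any number: what follows is electronic energy at B3LYP-D3(BJ)/def2-SVP in the gas phase wherever nothing else is named, with each barrier counted from the minimum at the reactant end of the path, and the charges are IAO charges and the bond orders are of Wiberg's kind, in the IAO basis.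

Look at the distance between C4 and C5 across the ring, and at the bond that still ties C4 to C9: at 26% of the stretch of the path in which the bonds change the electronic energy at B3LYP-D3(BJ)/def2-SVP in the gas phase is 35.0 kcal/mol above the minimum at the reactant end of the path, with C5-C4 at 2.40 Å (bond order 0.08), C9-C4 at 1.52 Å (0.97).

The next thing to look at is the same pair of contacts further toward the product end, near the top of the profile: at 76% of that stretch the energy is 71.8 kcal/mol, with C5-C4 at 1.67 Å (bond order 0.76), C9-C4 at 1.93 Å (0.40).

Where is the top? In the calculation the transition state comes at 69% of the stretch of the path in which the bonds change. There the path reaches a barrier in electronic energy above the minimum at the reactant end of the path at B3LYP-D3(BJ)/def2-SVP in the gas phase that comes to 75.2 kcal/mol. A single-point energy on the same geometries gives a barrier in electronic energy above the minimum at the reactant end of the path at ωB97M-V/def2-TZVP//B3LYP-D3(BJ)/def2-SVP in the gas phase that comes to 73.7 kcal/mol.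

How do the two bonds stand relative to each other? C5-C4 reaches half of its change at 61% of the stretch of the path in which the bonds change, and C9-C4 reaches half of its change at 70% of that stretch. At the transition state, C5-C4 is further along than C9-C4.

That leaves the four verdicts. On the height, the blind forecast of 48.0 kcal/mol for the barrier in electronic energy above the minimum at the reactant end of the path at B3LYP-D3(BJ)/def2-SVP in the gas phase came out 27.2 kcal/mol too low. The blind forecast that C9-C4 would change before C5-C4 along the path is one that the numbers lean against: they put C5-C4 ahead, though not by enough on every measure for a firm call. As for the place of the saddle point, the forecast that the transition state would be late does not hold: judged by how far the bond changes have come, the transition state is central. The shape of the path: the forecast that the path would run in one stage holds: the path has a single stage.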